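The groups at the reacting atoms can be read from `O=[N+]([O-])c1ccc(C[C:1]#[CH:6])cc1`: C6 is the terminal alkyne carbon and bears one hydrogen, while C1 bears a methylene group that links it to a benzene ring with a nitro group in the para position. The other partner, `[CH:4]#[N+:9][CH2-:7]`, is a chain of three heavy atoms: C4 bears one hydrogen and is triply bonded to N9, N9 carries the formal positive charge, and C7 is a methylene end with the formal negative charge. The reaction as drawn is `[CH:4]#[N+:9][CH2-:7].O=[N+]([O-])c1ccc(C[C:1]#[CH:6])cc1>>O=[N+]([O-])c1ccc(C[C:1]2=[CH:6][CH:4]=[N:9][CH2:7]2)cc1`. As drawn, from left to right, this step is a 1,3-dipolar cycloaddition of a nitrile ylide to an alkyne.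

Two bonds form. C4-C6 joins the hydrogen-bearing carbon of the ylide to the terminal carbon of the alkyne, and C7-C1 joins the methylene end of the ylide to the substituted carbon of the alkyne. The C6-C1 triple bond is drawn as a double bond in the product, and the carbon-nitrogen triple bond of the ylide is also drawn as a double bond there. The product contains a new five-membered ring made up of C1, C6, C4, N9 and C7. In that ring, N9 and C7 carry no formal charge, C4 and C6 bear one hydrogen each, C7 bears two hydrogens, and C1 bears the para-nitrobenzyl group.

Both barriers are electronic energies in the gas phase, counted from the separated molecules, on geometries from B3LYP-D3(BJ)/def2-SVP. From B3LYP-D3(BJ)/def2-SVP to B3LYP-D3(BJ)/def2-TZVP this step's barrier goes from 6.0 kcal/mol to 7.6 kcal/mol: by +1.6 kcal/mol. Computed alike, 415 steps of its class show a median move of +1.6 kcal/mol; eight of ten are found in the span from +1.3 kcal/mol to +2.2 kcal/mol: this step lies inside that span. The barrier at B3LYP-D3(BJ)/def2-SVP with the class's median added came within 0.6 kcal/mol of the barrier at B3LYP-D3(BJ)/def2-TZVP in eight of ten or more of these steps: allow for as much on a next step of the class. With no median added, this step's two barriers, 6.0 kcal/mol and 7.6 kcal/mol, are 1.6 kcal/mol apart; adding the median gives 7.6 kcal/mol and leaves 0.0 kcal/mol: within the allowance. This step is itself among the 415 steps counted.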